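`C/[CH:6]=[N+:3](/C)[O-:5].N#C[C:7](C#N)=[CH2:2]`

The ring in which the bonds change has five members: C6, N3 and O5 from one partner, C7 and C2 from the other. The first partner is `C/[CH:6]=[N+:3](/C)[O-:5]`, in which C6 is drawn with a double bond to N3, and N3 carries a formal positive charge beside the formal negative charge on O5. The second is `N#C[C:7](C#N)=[CH2:2]`, an alkene whose C7 bears two cyano groups and whose C2 is a plain methylene end. The product, `C[C@H:6]1[N:3](C)[O:5][C:7](C#N)(C#N)[CH2:2]1`, is a saturated five-membered heterocycle, so two new bonds close it. C6-C2 forms between the carbon end of the first partner and the methylene carbon. O5-C7 forms between the oxygen and the carbon that holds the cyano groups. As drawn, C6-N3 drops to a single bond, and C2-C7 drops to a single bond as well.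

The drawn structures leave three matters open. Do the two new bonds change together or one after the other? Where in the course of these changes does the transition state lie? How high is the barrier?

Two conventions are needed to follow the path. On the electronic side, the bond orders are of Wiberg's kind, in the IAO basis. On the energetic side, what follows is electronic energy at B3LYP-D3(BJ)/def2-SVP in the gas phase wherever nothing else is named, with each barrier counted from the complex of the two partners.

The thing to look at near the reactant end is the pair of distances that close the ring, each set against its own bond order. In the calculation, at 25% of the stretch of the path in which the bonds change the electronic energy at B3LYP-D3(BJ)/def2-SVP in the gas phase is 7.0 kcal/mol above the complex of the two partners, with C6-C2 at 2.19 Å (bond order 0.31), O5-C7 at 2.47 Å (0.13). The two ends of the alkene can be compared directly there, the methylene carbon facing C6 and the substituted carbon facing O5.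

The position of the saddle point comes next, and the transition state lies at 35% of the stretch of the path in which the bonds change. The climb to it comes out as a barrier in electronic energy above the complex of the two partners at B3LYP-D3(BJ)/def2-SVP in the gas phase that comes to 8.2 kcal/mol. A single-point treatment on the same geometries yields a barrier in electronic energy above the complex of the two partners at ωB97M-V/def2-TZVP//B3LYP-D3(BJ)/def2-SVP in the gas phase that comes to 12.6 kcal/mol. Both values refer to the same stationary points; what is shown is a pair of electronic energies, and nothing is claimed here about rates.

Beyond the saddle point the same two contacts remain the things to watch, now together with the energy relative to the starting complex. Computed further toward the product, at 51% of the stretch of the path in which the bonds change the electronic energy at B3LYP-D3(BJ)/def2-SVP in the gas phase is 4.5 kcal/mol above the complex of the two partners, with C6-C2 at 1.72 Å (bond order 0.78), O5-C7 at 2.32 Å (0.30). The remaining part of the stretch belongs to whatever ring closure is still outstanding at that stage.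

What remains is the question of sequence for the two new bonds, and the bond orders settle it for this case: along the path O5-C7 lags behind C6-C2.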